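`C[C:7](N[C:1](=O)[O:3]N)=[CH2:6]`

The bonds change within a ring of four atoms at the saddle point: C1, O3, C6 and C7. In the reactant `C[C:7](N[C:1](=O)[O:3]N)=[CH2:6]`, the carbonyl carbon C1 carries the oxygen O3, which in turn bears an amino group, and C1 is linked through a nitrogen atom to C7. C7 holds a methyl group and is doubly bonded to the methylene carbon C6. In the product `C[C:7]1([CH2:6][O:3]N)N[C:1]1=O`, the oxygen with its amino group has left the carbonyl carbon and sits on the methylene carbon. Read bond by bond, C1-O3 breaks, C6-O3 forms, C1-C7 forms, and C7-C6 drops to a single bond. C1, C7 and the nitrogen between them are now joined pairwise, so the product contains a ring of three atoms with the carbonyl group kept on C1.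

The saddle point and the minima on both sides were optimised at B3LYP-D3(BJ)/def2-SVP in the gas phase; every other level enters as a single point on those structures. Two questions are open. How high is the barrier of this exchange of bonds? How far does the number differ from one level to another for this saddle point?

For what comes next, energies are given in electronic energy at B3LYP-D3(BJ)/def2-SVP in the gas phase, unless something else is named, and a barrier is counted from the minimum at the reactant end of the path. Optimisation of the stationary points yields a barrier of 90.8 kcal/mol in electronic energy above the minimum at the reactant end of the path at B3LYP-D3(BJ)/def2-SVP in the gas phase. Without the dispersion term, the same structures show a barrier of 91.4 kcal/mol in electronic energy above the minimum at the reactant end of the path at B3LYP/def2-SVP//B3LYP-D3(BJ)/def2-SVP in the gas phase. A further single point returns a barrier of 93.4 kcal/mol in electronic energy above the minimum at the reactant end of the path at M06-2X/def2-TZVP//B3LYP-D3(BJ)/def2-SVP in the gas phase. The remaining level leads to a barrier of 90.9 kcal/mol in electronic energy above the minimum at the reactant end of the path at ωB97M-V/def2-TZVP//B3LYP-D3(BJ)/def2-SVP in the gas phase.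

The reaction energies are taken in the same order of levels. The optimised minima have a reaction energy in electronic energy between the minima at the two ends of the path at B3LYP-D3(BJ)/def2-SVP in the gas phase that comes to 42.7 kcal/mol. The second level has a reaction energy in electronic energy between the minima at the two ends of the path at B3LYP/def2-SVP//B3LYP-D3(BJ)/def2-SVP in the gas phase that comes to 43.2 kcal/mol. The two others provide a reaction energy in electronic energy between the minima at the two ends of the path at M06-2X/def2-TZVP//B3LYP-D3(BJ)/def2-SVP in the gas phase that comes to 40.1 kcal/mol and a reaction energy in electronic energy between the minima at the two ends of the path at ωB97M-V/def2-TZVP//B3LYP-D3(BJ)/def2-SVP in the gas phase that comes to 40.3 kcal/mol.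

Now the shifts against the level of the geometry. In electronic energy in the gas phase, the change from B3LYP-D3(BJ)/def2-SVP to B3LYP/def2-SVP//B3LYP-D3(BJ)/def2-SVP moves the barrier, counted from the minimum at the reactant end of the path, by 0.6 kcal/mol, which counts as about the same. In electronic energy in the gas phase, the change from B3LYP-D3(BJ)/def2-SVP to M06-2X/def2-TZVP//B3LYP-D3(BJ)/def2-SVP raises the barrier, counted from the minimum at the reactant end of the path, by 2.6 kcal/mol. In electronic energy in the gas phase, the change from B3LYP-D3(BJ)/def2-SVP to ωB97M-V/def2-TZVP//B3LYP-D3(BJ)/def2-SVP moves the barrier, counted from the minimum at the reactant end of the path, by 0.1 kcal/mol, which counts as about the same.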